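Two bonds have to be made in `CCC(=O)c1ccc([C:1]#[N+:2][S-:8])cc1.[CH:4]#[CH:5]>>CCC(=O)c1ccc(-[c:1]2[n:2][s:8][cH:5][cH:4]2)cc1`, namely C1-C4 and S8-C5. And what has to be broken? No pair of atoms comes apart: C1 stays on N2, and C4 stays on C5. Look at the left side of the drawing. C1 is triply bonded to N2, N2 carries a formal plus charge, and S8 on N2 carries a formal minus charge. C1 also stands on a benzene ring, and the opposite ring position bears a propanoyl group. The partner is acetylene, with C4 and C5 joined by a triple bond and one hydrogen on each. What do you get? C1-C4 forms, S8-C5 forms, and the product carries a five-membered ring of C1, N2, S8, C5 and C4. The step drawn here, read from left to right, is a 1,3-dipolar cycloaddition of a nitrile sulfide to an alkyne.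

The saddle point and the minima on both sides were optimised at B3LYP-D3(BJ)/def2-SVP. Two other levels, M06-2X/6-311+G(d,p) and ωB97M-V/def2-TZVP, enter as single points on those geometries. Now you have two questions to put. How high is the barrier at each level? And what does the reaction energy come to at each? Keep one convention in mind from here on: unless something else is named, an energy here is an electronic energy at B3LYP-D3(BJ)/def2-SVP in the gas phase, and a barrier is counted from the separated molecules.

Begin with what a change of level does to the barrier, one level at a time. Take the first single-point level: set against B3LYP-D3(BJ)/def2-SVP, M06-2X/6-311+G(d,p)//B3LYP-D3(BJ)/def2-SVP raises the barrier, counted from the separated molecules, by 4.7 kcal/mol, both in electronic energy in the gas phase. Now the second: set against B3LYP-D3(BJ)/def2-SVP, ωB97M-V/def2-TZVP//B3LYP-D3(BJ)/def2-SVP raises the barrier, counted from the separated molecules, by 3.7 kcal/mol, both in electronic energy in the gas phase.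

You have the shifts, so what are the barriers themselves? Here the geometry's own level stands in front, and the other two keep their order. With the saddle point and the minima on both sides kept as optimised at B3LYP-D3(BJ)/def2-SVP, the barrier in electronic energy above the separated molecules in the gas phase comes to 6.4 kcal/mol at B3LYP-D3(BJ)/def2-SVP, 11.1 kcal/mol at M06-2X/6-311+G(d,p) and 10.1 kcal/mol at ωB97M-V/def2-TZVP.

Now the reaction energies, in the same order of levels. The calculation finds a reaction energy in electronic energy between the separate, relaxed molecules of the two sides at B3LYP-D3(BJ)/def2-SVP in the gas phase that comes to -83.1 kcal/mol. Next comes a reaction energy in electronic energy between the separate, relaxed molecules of the two sides at M06-2X/6-311+G(d,p)//B3LYP-D3(BJ)/def2-SVP in the gas phase that comes to -81.5 kcal/mol. The third computed value is a reaction energy in electronic energy between the separate, relaxed molecules of the two sides at ωB97M-V/def2-TZVP//B3LYP-D3(BJ)/def2-SVP in the gas phase that comes to -89.4 kcal/mol.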